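`[CH:1]#[N+:3][NH-:6].COC(=O)O[CH:5]=[CH2:9]`

Start with the groups at the reacting atoms, and you will see a methyl carbonate group on C5 of the alkene, with C9 beside it as a methylene end: `[CH:1]#[N+:3][NH-:6].COC(=O)O[CH:5]=[CH2:9]>>COC(=O)O[C@@H:5]1[CH:1]=[N:3][NH:6][CH2:9]1`. The step drawn here, read from left to right, is a 1,3-dipolar cycloaddition of a nitrile imine to an alkene. Which molecule is which, then? On the left, `[CH2:9]=[CH:5]OC(=O)OC` is the alkene, and its carbonate group reaches C5 through an oxygen atom. The other molecule, `[CH:1]#[N+:3][NH-:6]`, is the nitrile imine, a chain of three heavy atoms. What do you find at its two ends? C1 carries one hydrogen, N6 carries one hydrogen, and neither end has any other group. The formal charges in this chain are plus on N3 and minus on N6.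

What do you find on the right? There is one molecule, `COC(=O)O[C@@H:5]1[CH:1]=[N:3][NH:6][CH2:9]1`, and it contains a ring of five atoms. Which bonds are new? C1-C5 forms, joining the carbon end of the nitrile imine to the carbon that bears the carbonate group. N6-C9 forms, joining the nitrogen end to the methylene end. And what is gone? No drawn bond breaks outright. C5-C9 drops to a single bond, and C1-N3, drawn triple on the left, is drawn double on the right. The formal charges on N3 and N6 are gone as well. C5 is drawn as a stereocentre in the product.

Energies, geometries and harmonic frequencies alike come from B3LYP-D3(BJ)/def2-SVP, gas phase; for both reaction energies the reactant side's energy is taken off the product side's: a difference between the separate, relaxed molecules of the two sides; in this class two molecules become one. For this step the calculation gives a reaction energy of -61.3 kcal/mol in electronic energy and of -55.1 kcal/mol with zero-point energy: its correction is +6.2 kcal/mol. Every vibration keeps some energy even at absolute zero, its zero-point energy; two molecules end as one, so free motion has turned into further vibrations, and the product side holds more zero-point energy. Over all 22,029 computed steps in which two molecules become one, whatever their class, none larger than 28 non-hydrogen atoms, the median of the corrections is +4.5 kcal/mol and four in five fall between +3.4 kcal/mol and +5.6 kcal/mol; for a step whose class is not counted, that gives: electronic reaction energy plus 4.5 kcal/mol, margin 1.1 kcal/mol. That count is mostly of cycloadditions, though, and a whole class of any kind can lie outside its margin. In this one class 324 steps are counted: median correction +5.7 kcal/mol, four fifths of them between +4.5 kcal/mol and +6.3 kcal/mol; this step's own correction lies inside that range. To estimate the reaction energy with zero-point energy of a further step of this class, add 5.7 kcal/mol to its electronic reaction energy and allow 1.2 kcal/mol, that range's farthest reach from its median; neither margin says how accurate a reaction energy is at this level: each measures the spread of the correction. For this step the count of molecules alone leads to -56.8 kcal/mol, the calculation to -55.1 kcal/mol: a gap of 1.7 kcal/mol, outside the count's margin of 1.1 kcal/mol. The class's rule on this step: -61.3 kcal/mol plus 5.7 kcal/mol gives -55.6 kcal/mol, 0.5 kcal/mol from the computed -55.1 kcal/mol, inside the class's margin of 1.2 kcal/mol; here the class's rule comes nearer.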